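Notes to self, reading the drawing `CC[C@]1(C(=O)OC)C[C@H:3]2[C:8](=O)[O:2][C@@H:9]1[CH:4]=[CH:7]2>>O=[C:8]=[O:2].CC[C@]1(C(=O)OC)C[CH:3]=[CH:7][CH:4]=[CH:9]1`: bridgehead C9 bears one hydrogen and the ring oxygen O2, and its ring neighbour is the quaternary carbon with an ethyl group and a methyl ester group; bridgehead C3 bears one hydrogen and the carbonyl carbon C8, and its ring neighbour on that side is a methylene. As drawn, from left to right, this step is a retro-Diels-Alder loss of carbon dioxide from the bicyclic adduct of a 2-pyrone and an alkene. The reactant is a bicycle with three two-atom bridges between C3 and C9. One bridge is the lactone link of C8 and O2, with the carbonyl oxygen on C8. One is the alkene of C4 and C7, with C4 bonded to C9 and C7 bonded to C3. The third is the saturated pair, the quaternary carbon and the methylene. Two bonds break, C3-C8 and C9-O2. The lactone link departs as `O=[C:8]=[O:2]`, where O2-C8 rises to a double bond beside the carbonyl that C8 already had. The other product is `CC[C@@]1(C(=O)OC)[CH:9]=[CH:4][CH:7]=[CH:3]C1`, a single six-membered carbocycle. New in it is the diene: C3-C7 rises to a double bond, C4-C9 rises to a double bond, and C7-C4 drops to a single bond between them. C3 now bears its hydrogen, the methylene and C7; C9 bears its hydrogen, the quaternary carbon and C4. The two barriers are taken from the reactant at its lowest located minimum; one level serves throughout, B3LYP-D3(BJ)/def2-SVP, for geometries and harmonic frequencies too; free energies are for an ideal gas at 1 atm, 298.15 K; in this class one molecule passes through the saddle point. To reach a free energy of activation the electronic barrier is corrected for zero-point energy, for thermal enthalpy and, through minus the temperature times its change, for entropy. This step has an electronic barrier of 32.3 kcal/mol; in free energy it stands at 29.5 kcal/mol: a correction of -2.8 kcal/mol. A lone molecule gives up neither its translation nor much of its rotation on the way up, so the entropy term stays small: -0.6 kcal/mol. -3.0 kcal/mol is the median correction over 244 of the class's steps, and -3.5 kcal/mol to -2.6 kcal/mol holds four in five of them; the step told here lies inside that range. With only the electronic barrier of a further step in hand: take off 3.0 kcal/mol, keep 0.5 kcal/mol as margin; at least four of five counted steps lay inside. 32.3 kcal/mol less 3.0 kcal/mol leaves 29.3 kcal/mol; computed: 29.5 kcal/mol; the gap, 0.2 kcal/mol, lies inside the margin. This step's electronic barrier is better taken from ωB97M-V/def2-TZVP, which on the same geometries gives 39.6 kcal/mol.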